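Look first at what sits on the atoms that will react, before any calculation enters. On one side you have `[CH:6]#[N+:5][CH2-:7]`. C6 carries a lone hydrogen and a triple bond to N5, while C7 is a methylene end with a formal negative charge, right beside the formally positive N5. On the other side stands `C/[CH:3]=[CH:1]/C=O`, with its double bond between C1 and C3. C1 carries the aldehyde group, and C3 carries a methyl group. Each of these two alkene carbons also has one hydrogen.

What must happen? Two bonds form on each route, and the product on either route is a five-membered ring with one nitrogen and a carbon-nitrogen double bond. The question is only which end meets which alkene carbon, and there are two pairings. Path 1 is `[CH:6]#[N+:5][CH2-:7].C/[CH:3]=[CH:1]/C=O>>C[C@@H:3]1[CH:6]=[N:5][CH2:7][C@H:1]1C=O`: C6-C3 forms and C7-C1 forms, giving `C[C@@H]1C=NC[C@H]1C=O`. Path 2 is `[CH:6]#[N+:5][CH2-:7].C/[CH:3]=[CH:1]/C=O>>C[C@@H:3]1[CH2:7][N:5]=[CH:6][C@H:1]1C=O`: C6-C1 forms and C7-C3 forms, giving `C[C@@H:3]1[CH2:7][N:5]=[CH:6][C@H:1]1C=O`. On each path C1-C3 drops to a single bond, and N5-C6 drops from a triple to a double bond. Compare the two drawn rings and you see the difference at once. On path 1 the aldehyde-bearing C1 is joined to the methylene carbon C7, and on path 2 it is joined to C6.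

Which pairing would you reach from the structures alone? The forecaster reasoned that C3 would be the most electron-poor site of the alkene. The forecaster assumed that the nitrile ylide would bend at C6. It reasoned that C6 would then carry a carbene-like lone pair and be the best nucleophilic site. Attack of C6 on C3 should then be the electronically preferred direction, with C7 closing onto C1. Path 2 would pair the weaker nucleophilic end with the more electrophilic alkene carbon. The forecaster expected that path 1 would have the lower barrier. The forecaster also guessed a size for the gap between the two barriers.

Energies are given in electronic energy at ωB97M-V/def2-TZVP//B3LYP-D3(BJ)/def2-SVP in the gas phase, unless something else is named, and a barrier is counted from the separated molecules. The blind forecast that path 1 would have the lower barrier holds: the barrier in electronic energy above the separated molecules at ωB97M-V/def2-TZVP//B3LYP-D3(BJ)/def2-SVP in the gas phase on path 2, 5.7 kcal/mol, is higher than that on path 1, 3.4 kcal/mol. On the size of the gap, the blind forecast of 2.0 kcal/mol for the gap by which path 1 would lie below the other, both barriers taken in electronic energy above the separated molecules at ωB97M-V/def2-TZVP//B3LYP-D3(BJ)/def2-SVP in the gas phase, came out 0.3 kcal/mol too small, which counts as a hit.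

Now set the two paths against each other directly. In the calculation, the barrier in electronic energy above the separated molecules at ωB97M-V/def2-TZVP//B3LYP-D3(BJ)/def2-SVP in the gas phase of path 1 lies 2.3 kcal/mol below that of path 2, and path 1 is favoured over path 2, of the paths computed.

You have the energies, so step inside the two transition states, both with the aldehyde's carbonyl group s-trans to the reacting C1-C3 double bond. Charges are IAO charges and bond orders are Wiberg bond orders in the IAO basis, at B3LYP-D3(BJ)/def2-SVP. How far along are they? The transition state is early in both paths. For the two forming bonds, the mean share of their change in bond order that the two forming bonds have made at the transition state of path 2, 23%, and that at the transition state of path 1, 23%, are about the same. And how evenly do those bonds move on each path? The synchronicity at the transition state of path 1, 0.72, is smaller than that at the transition state of path 2, 0.81.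

Next come the charges on the carbons that take part in the new bonds. Start at the methylene end, where the charge on C7 at the transition state of path 2, -0.24 e, is more negative than that at the transition state of path 1, -0.20 e. Now cross to the alkene carbons, where the optimised structure has a charge of -0.24 e on C1 at the transition state of path 1 and a charge of -0.08 e on C3. The rival saddle point carries a charge of -0.20 e on C1 at the transition state of path 2 and a charge of -0.12 e on C3. Back on the other molecule, the calculation places a charge of -0.10 e on C6 at the transition state of path 1 and a charge of -0.08 e on C6 at the transition state of path 2.

What about the two products? The reaction energy in electronic energy between the separate, relaxed molecules of the two sides at ωB97M-V/def2-TZVP//B3LYP-D3(BJ)/def2-SVP in the gas phase on path 2, -70.7 kcal/mol, and that on path 1, -71.5 kcal/mol, are about the same.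

One last look at the barriers of the two paths: the barrier in electronic energy above the separated molecules at B3LYP-D3(BJ)/def2-SVP in the gas phase on path 1, 0.6 kcal/mol, is lower than that on path 2, 3.0 kcal/mol.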